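Start with what you can read off the reaction as drawn: `[N-:2]=[N+:6]=[O:1].CCO[CH:8]=[C:3](C)C>>CCO[C@H:8]1[O:1][N:6]=[N:2][C:3]1(C)C`. The step drawn here, read from left to right, is a 1,3-dipolar cycloaddition of nitrous oxide to an alkene. What do you see at the two alkene carbons? C8 carries an ethoxy group, bound through its oxygen, and one hydrogen; C3 carries two methyl groups. And the other molecule? Nitrous oxide is a chain of three atoms, N2, N6 and O1, with the formal negative charge on the end nitrogen N2 and the formal positive charge on the central nitrogen N6. Which bonds change? The two ends of the chain bind the two alkene carbons: O1-C8 forms at the carbon with the ethoxy group, and N2-C3 forms at the carbon with the two methyl groups. C8-C3 drops to a single bond, and O1-N6 drops to a single bond too. What do you count in the product? Five ring atoms: O1, N6, N2, C3 and C8. The product carries no formal charges, and C8 is a stereocentre, drawn in one configuration. Barriers are told in electronic energy, at B3LYP-D3(BJ)/def2-SVP; barriers are heights above the separated molecules; nothing was optimised in a solvent model: the gas-phase geometries are kept, and the energy in such a model is computed on them as they are. From a conductor-like polarizable continuum model of acetonitrile to the SMD (solvation model based on density) continuum model of acetonitrile this step's barrier goes from 19.3 kcal/mol to 17.7 kcal/mol; the shift with the change of model is -1.6 kcal/mol. Looking at all 284 counted steps of this class, eight of ten shifts lie from -1.9 kcal/mol to -1.2 kcal/mol, around a median of -1.5 kcal/mol; this step, itself counted, lies within that span. Should a further step of the class come up, take 1.5 kcal/mol off the value in the conductor-like model of acetonitrile, and the result estimates that step's barrier in the SMD model of acetonitrile; that estimate has a margin of 0.4 kcal/mol, the farthest that the span runs from its median; the margin takes up the spread of the shift: how near a continuum model comes to a real solvent is another matter. With this step's own numbers the rule reads 19.3 kcal/mol less 1.5 kcal/mol, or 17.8 kcal/mol, beside 17.7 kcal/mol computed in the SMD model of acetonitrile; the gap, 0.1 kcal/mol, lies inside the margin; had nothing been taken off, 1.6 kcal/mol would lie between the two.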